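`C[C:3]1(C)[O:4][CH:2]=[C:8]1c1ncco1>>C[C:3](C)=[C:8](c1ncco1)[CH:2]=[O:4]`

`CCC(=O)[C:8]1=[CH:2][O:4][C:3]1(C)C>>CCC(=O)[C:8]([CH:2]=[O:4])=[C:3](C)C`

Taken from left to right as drawn, the one reaction is a four-electron ring opening of a 2H-oxete and so is the other.

One group separates the two structures: the oxazol-2-yl member carries an oxazol-2-yl ring where the propanoyl member carries a propanoyl group. The left-hand side of each reaction is a four-membered ring of three carbons and one oxygen. Its atoms run C3, O4, C2, C8 and back to C3, with two methyl groups on C3, one hydrogen on C2 and a double bond between C2 and C8. The right-hand side of each reaction has no such ring: it is an open-chain aldehyde. O4-C3 breaks, and it is the one bond gone. O4-C2 rises to a double bond, and C2 and O4 are now the aldehyde group on C8. C8-C3 rises to a double bond. C2-C8 drops to a single bond. The changed group sits on C8 on both sides, directly on an atom whose bonds change. In the oxazol-2-yl member a ring carbon of the group is bonded to C8, and in the propanoyl member its carbonyl carbon is. On the right-hand side, C8 bears this group and the aldehyde group and is double bonded to C3.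

Reaction energies are ranked with their signs, the more negative being the lower, and not ranked at 1.0 kcal/mol or less apart; gas phase and electronic energy are common to the four reaction energies; reactants and products keep the structures optimised at B3LYP-D3(BJ)/def2-SVP, at whichever level their energy is computed; a reaction energy is, for both members, the difference between the reactant and the product, each at its lowest located minimum, left-hand side subtracted from right-hand side.

The oxazol-2-yl member's reaction energy at B3LYP/def2-SVP amounts to -18.3 kcal/mol, the propanoyl member's to -15.0 kcal/mol: a difference of 3.3 kcal/mol, and the oxazol-2-yl member lies lower.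

At B3LYP-D3(BJ)/def2-SVP, -19.2 kcal/mol is computed as the reaction energy of the oxazol-2-yl member, -16.0 kcal/mol as that of the propanoyl member, so that the oxazol-2-yl member lies 3.2 kcal/mol lower.

Run the propanoyl member's reaction forwards and the oxazol-2-yl member's backwards, on paper: the energy of that exchange is the propanoyl member's reaction energy less the oxazol-2-yl member's.

From B3LYP/def2-SVP to B3LYP-D3(BJ)/def2-SVP, -0.9 kcal/mol is the shift of the oxazol-2-yl member's reaction energy and -1.0 kcal/mol that of the propanoyl member's; the difference between the two changes by 0.1 kcal/mol, from +3.3 kcal/mol to +3.2 kcal/mol.

In this class, where 368 pairs of 264 reactions are counted, the median shift of a reaction energy is 0.6 kcal/mol in size, the median change of a difference 0.3 kcal/mol; eight in ten differences change by 0.6 kcal/mol or less; a lower member is named at B3LYP/def2-SVP in 310 pairs; at B3LYP-D3(BJ)/def2-SVP that member stays lower in 297, gives way in none, and the call is too close in 13; this pair was itself counted.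

If a further pair from the class is to be judged, estimate the difference at B3LYP-D3(BJ)/def2-SVP by the one at B3LYP/def2-SVP; eight times out of ten the two lie within 0.6 kcal/mol; the ranking is kept in 297 of 310 ranked pairs; one reaction energy alone shifts by 0.6 kcal/mol in the median, at least double the 0.3 kcal/mol of a difference; the accuracy of either level is not what these counts test.

Carried over unchanged, this pair's difference would be off by 0.1 kcal/mol, within the 0.6 kcal/mol allowed; and the oxazol-2-yl member keeps the lower reaction energy from B3LYP/def2-SVP to B3LYP-D3(BJ)/def2-SVP.

How often such an estimate holds was counted on some computed cases of the class; for further cases it may hold less often.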